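`C/[C:4](=[N:8]\N)[CH:3]=[C:7]=O`

Which of the bonds N8-C7, C3-C7, C4-C3 and C4-N8 has to be made and which have to change in order in `C/[C:4](=[N:8]\N)[CH:3]=[C:7]=O>>C[C:4]1=[CH:3][C:7](=O)[N:8]1N`, and what barrier does the step carry?

The steps of its class are taken from two public data sets and computed anew: those in which the same pattern of bonds between the same elements forms, breaks and changes in order.

N8-C7 is the one bond to be made, and no bond is lost outright. C3-C7 drops to a single bond, C4-C3 rises to a double bond, and C4-N8 drops to a single bond. The reactant is one open-chain molecule, so the new bond joins two atoms of the same molecule: N8 and C7 stand at the two ends of the chain N8, C4, C3, C7. C7 is the central carbon of a ketene unit: it carries a double bond to oxygen and a double bond to C3, and no other substituent. C3 bears one hydrogen and links that ketene unit to C4. C4 bears a methyl group and is double-bonded to N8, and N8 bears an amino group, which makes this end of the molecule a hydrazone. Neither side of the reaction carries a formal charge, and reactant and product are isomers: the step adds and removes no atom. The nitrogen-nitrogen bond, the carbon-oxygen double bond on C7 and the bond from C4 to its methyl group stand outside the list of bonds that change. At the saddle point, the reacting atoms C4, C3, C7 and N8 form a ring of four atoms.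

The product is a four-membered ring closed by the new N8-C7 bond. In it C7 is a ring carbonyl carbon, N8 is a ring nitrogen bearing the amino group, and the ring double bond C4-C3 carries the methyl group on C4 and the hydrogen on C3.

Barriers from the minimum at the reactant end of the path, in electronic energy, in the gas phase, on geometries optimised at B3LYP-D3(BJ)/def2-SVP.

This step's barrier reads 16.1 kcal/mol at B3LYP/def2-SVP and 16.2 kcal/mol at B3LYP-D3(BJ)/def2-SVP, a move by +0.1 kcal/mol.

The 261 steps of its class computed alike show -0.1 kcal/mol in the median for that change, eight of ten between -0.7 kcal/mol and +0.4 kcal/mol: this step lies inside that span.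

The class's median move, -0.1 kcal/mol, is small: what counts on a next step of this class computed alike is the allowance: the barrier at B3LYP/def2-SVP with the median added came within 0.6 kcal/mol of the barrier at B3LYP-D3(BJ)/def2-SVP in eight of ten or more of these steps.

For this step too the sum came within the allowance: 16.0 kcal/mol, 0.2 kcal/mol from its barrier at B3LYP-D3(BJ)/def2-SVP; taken as it is, the barrier at B3LYP/def2-SVP misses that at B3LYP-D3(BJ)/def2-SVP by 0.1 kcal/mol; this step is one of the 261 steps counted.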